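The question is how high the barrier of this step stands, and how its number depends on the kind of energy and the level of theory. Read as drawn, `CC/[N:5]=[C:6](\C)[N:2](C(C)C)[C:9](C)=O>>CC[N:5](/[C:6](C)=[N:2]/C(C)C)[C:9](C)=O` starts with an isopropyl group and an acetyl group on N2, an ethyl group on N5, and a methyl group on C6 between the two nitrogens. The carbonyl carbon of the acetyl group is C9. C9-N5 forms and C9-N2 breaks. C6-N5 drops to a single bond and N2-C6 rises to a double bond. As drawn, from left to right, this step is a 1,3-shift of an acyl group between the two nitrogens of an amidine.

The forecaster pictured a ring through N2, C6, N5 and C9 at the saddle point. The forecaster reasoned that this ring should cost energy and that N5 would attack the carbonyl at an awkward angle. The forecaster thought that a strongly nucleophilic N5 and conjugation of the charge on N2 with C6 should temper that cost. The forecaster judged the barrier by weighing the two against each other. For the overall energy change, the forecaster reasoned that the acetyl and isopropyl groups on one nitrogen would twist the amide out of conjugation with the amidine. It reasoned that the isopropyl group would have room on the imine nitrogen and that the acetyl group would sit easier beside the ethyl group. The forecaster concluded that the step should run downhill.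

The level is ωB97M-V/def2-TZVP//B3LYP-D3(BJ)/def2-SVP in the gas phase and the energies are given in electronic energy, unless something else is named; a barrier is counted from the reactant at its lowest located minimum. The calculation finds a 28.1 kcal/mol barrier in electronic energy above the reactant at its lowest located minimum at ωB97M-V/def2-TZVP//B3LYP-D3(BJ)/def2-SVP in the gas phase. The blind forecast of 29.0 kcal/mol for the barrier in electronic energy above the reactant at its lowest located minimum at ωB97M-V/def2-TZVP//B3LYP-D3(BJ)/def2-SVP in the gas phase was 0.9 kcal/mol too high, which counts as a hit.

The first thermal correction brings a 26.4 kcal/mol barrier in electronic energy with zero-point energy above the reactant at its lowest located minimum at ωB97M-V/def2-TZVP//B3LYP-D3(BJ)/def2-SVP in the gas phase. The next entry in the series is a 26.4 kcal/mol barrier in enthalpy above the reactant at its lowest located minimum at ωB97M-V/def2-TZVP//B3LYP-D3(BJ)/def2-SVP in the gas phase. The harmonic treatment then gives a 26.5 kcal/mol barrier in free energy (harmonic, 1 atm) above the reactant at its lowest located minimum at ωB97M-V/def2-TZVP//B3LYP-D3(BJ)/def2-SVP in the gas phase. The treatment of low modes after Grimme gives each vibration an entropy between that of a harmonic oscillator and that of a free rotor, closer to the rotor the softer the vibration, while zero-point energy and enthalpy stay harmonic. With it the saddle point comes out at a 26.6 kcal/mol barrier in free energy (low modes after Grimme, 1 atm) above the reactant at its lowest located minimum at ωB97M-V/def2-TZVP//B3LYP-D3(BJ)/def2-SVP in the gas phase. Changing the standard state gives a 26.5 kcal/mol barrier in free energy (harmonic, 1 M) above the reactant at its lowest located minimum at ωB97M-V/def2-TZVP//B3LYP-D3(BJ)/def2-SVP in the gas phase and a 26.6 kcal/mol barrier in free energy (low modes after Grimme, 1 M) above the reactant at its lowest located minimum at ωB97M-V/def2-TZVP//B3LYP-D3(BJ)/def2-SVP in the gas phase.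

Turning to the electronic structure methods, on the geometries optimised at B3LYP-D3(BJ)/def2-SVP, the saddle point's and those of the minima on both sides, the barrier in electronic energy above the reactant at its lowest located minimum in the gas phase comes to 27.0 kcal/mol at B3LYP-D3(BJ)/def2-SVP, 27.3 kcal/mol at B3LYP-D3(BJ)/def2-TZVP, 29.9 kcal/mol at M06-2X/def2-TZVP, 24.8 kcal/mol at PBE0-D3(BJ)/def2-SVP and 28.1 kcal/mol at ωB97M-V/def2-TZVP. Taken one at a time, set against B3LYP-D3(BJ)/def2-SVP, B3LYP-D3(BJ)/def2-TZVP//B3LYP-D3(BJ)/def2-SVP moves the barrier, counted from the reactant at its lowest located minimum, by 0.3 kcal/mol, which counts as about the same, both in electronic energy in the gas phase. In the second comparison, set against B3LYP-D3(BJ)/def2-SVP, M06-2X/def2-TZVP//B3LYP-D3(BJ)/def2-SVP raises the barrier, counted from the reactant at its lowest located minimum, by 2.9 kcal/mol, both in electronic energy in the gas phase. In the third, set against B3LYP-D3(BJ)/def2-SVP, PBE0-D3(BJ)/def2-SVP//B3LYP-D3(BJ)/def2-SVP lowers the barrier, counted from the reactant at its lowest located minimum, by 2.2 kcal/mol, both in electronic energy in the gas phase.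

What remains is where the step leads. The path has a -2.0 kcal/mol reaction energy in electronic energy between the minima at the two ends of the path at ωB97M-V/def2-TZVP//B3LYP-D3(BJ)/def2-SVP in the gas phase. Its ends also show a -2.4 kcal/mol reaction energy in electronic energy between the minima at the two ends of the path at B3LYP-D3(BJ)/def2-SVP in the gas phase. The two sides have a -3.2 kcal/mol reaction energy in electronic energy between the separate, relaxed molecules of the two sides at ωB97M-V/def2-TZVP//B3LYP-D3(BJ)/def2-SVP in the gas phase. The blind forecast of -2.5 kcal/mol for the reaction energy in electronic energy between the separate, relaxed molecules of the two sides at ωB97M-V/def2-TZVP//B3LYP-D3(BJ)/def2-SVP in the gas phase was 0.7 kcal/mol too high, which counts as a hit.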